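Let me read the drawing. In `O=[C:5]=[C:7](F)F`, C7 carries two fluorines and is double-bonded to C5, and C5 carries the oxygen. In `FC(F)(F)O[C:8]#[C:2]C(F)(F)F`, C8 carries a trifluoromethoxy group through its oxygen, C2 carries a trifluoromethyl group, and C8 and C2 share a triple bond. Now the whole change: `O=[C:5]=[C:7](F)F.FC(F)(F)O[C:8]#[C:2]C(F)(F)F>>O=[C:5]1[C:7](F)(F)[C:2](C(F)(F)F)=[C:8]1OC(F)(F)F`. C7-C2 forms. C5-C8 forms. C7-C5 drops to a single bond. C8-C2 is drawn double in the product. C5 keeps its oxygen. Four carbons now make a ring.

As drawn, from left to right, this step is a [2+2] cycloaddition of a ketene with an alkyne to a cyclobutenone.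

I need structures to stand on. The saddle point and the minima on both sides were optimised at B3LYP-D3(BJ)/def2-SVP in gas phase. Every other level here is a single point on those geometries. Three things stay open. How high is the barrier at the geometry's own level? What does each other level give? How far does each stand from the geometry's own value?

One convention first: unless something else is named, barriers are counted from the complex of the two partners and given in electronic energy, in the gas phase, at B3LYP-D3(BJ)/def2-SVP.

I start at the geometry's own level, with a barrier of 14.0 kcal/mol in electronic energy above the complex of the two partners at B3LYP-D3(BJ)/def2-SVP in the gas phase. I take the other levels name by name, and within a name basis set by basis set. The first single point yields a barrier of 13.3 kcal/mol in electronic energy above the complex of the two partners at B3LYP/6-31G(d)//B3LYP-D3(BJ)/def2-SVP in the gas phase. The next one brings a barrier of 14.0 kcal/mol in electronic energy above the complex of the two partners at B3LYP-D3(BJ)/def2-TZVP//B3LYP-D3(BJ)/def2-SVP in the gas phase. I turn to the second name and find a barrier of 15.7 kcal/mol in electronic energy above the complex of the two partners at M06-2X/6-31G(d)//B3LYP-D3(BJ)/def2-SVP in the gas phase. Then comes a barrier of 17.3 kcal/mol in electronic energy above the complex of the two partners at M06-2X/6-311+G(d,p)//B3LYP-D3(BJ)/def2-SVP in the gas phase. The run of barriers closes with a barrier of 17.6 kcal/mol in electronic energy above the complex of the two partners at M06-2X/def2-TZVP//B3LYP-D3(BJ)/def2-SVP in the gas phase.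

Now the far end of the path. What does the whole ring closure release, level by level? The geometry's own level has a -76.4 kcal/mol reaction energy in electronic energy between the minima at the two ends of the path at B3LYP-D3(BJ)/def2-SVP in the gas phase. The first single point yields a -77.1 kcal/mol reaction energy in electronic energy between the minima at the two ends of the path at B3LYP/6-31G(d)//B3LYP-D3(BJ)/def2-SVP in the gas phase. The next one brings a -71.9 kcal/mol reaction energy in electronic energy between the minima at the two ends of the path at B3LYP-D3(BJ)/def2-TZVP//B3LYP-D3(BJ)/def2-SVP in the gas phase. Under the second name I find a -80.3 kcal/mol reaction energy in electronic energy between the minima at the two ends of the path at M06-2X/6-31G(d)//B3LYP-D3(BJ)/def2-SVP in the gas phase. Then comes a -75.8 kcal/mol reaction energy in electronic energy between the minima at the two ends of the path at M06-2X/6-311+G(d,p)//B3LYP-D3(BJ)/def2-SVP in the gas phase. The run closes with a -74.3 kcal/mol reaction energy in electronic energy between the minima at the two ends of the path at M06-2X/def2-TZVP//B3LYP-D3(BJ)/def2-SVP in the gas phase.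

Back to the barrier, and to my last question. How far does each single point stand from the geometry's own value? I keep the same sequence. For the first one, set against B3LYP-D3(BJ)/def2-SVP, B3LYP/6-31G(d)//B3LYP-D3(BJ)/def2-SVP moves the barrier, counted from the complex of the two partners, by 0.7 kcal/mol: the two values count as about the same; both barriers are in electronic energy in the gas phase. For the next, set against B3LYP-D3(BJ)/def2-SVP, B3LYP-D3(BJ)/def2-TZVP//B3LYP-D3(BJ)/def2-SVP moves the barrier, counted from the complex of the two partners, by 0.0 kcal/mol: the two values count as about the same; both barriers are in electronic energy in the gas phase. Under the second name, set against B3LYP-D3(BJ)/def2-SVP, M06-2X/6-31G(d)//B3LYP-D3(BJ)/def2-SVP raises the barrier, counted from the complex of the two partners, by 1.7 kcal/mol; both barriers are in electronic energy in the gas phase. Then, set against B3LYP-D3(BJ)/def2-SVP, M06-2X/6-311+G(d,p)//B3LYP-D3(BJ)/def2-SVP raises the barrier, counted from the complex of the two partners, by 3.3 kcal/mol; both barriers are in electronic energy in the gas phase. I end with the remaining level: set against B3LYP-D3(BJ)/def2-SVP, M06-2X/def2-TZVP//B3LYP-D3(BJ)/def2-SVP raises the barrier, counted from the complex of the two partners, by 3.6 kcal/mol; both barriers are in electronic energy in the gas phase.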